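A ring of six reacting atoms stands at the saddle point of this step: `CCOC(=O)C[C@@H:3]([CH2:6]C)[O:4][C:1](SC)=[S:5]>>CCOC(=O)C/[CH:3]=[CH:6]\C.CS[C:1](=[O:4])[SH:5]`. Going round that ring, the atoms are H6, C6, C3, O4, C1 and S5. As drawn, from left to right, this step is a Chugaev elimination.

As a synthetic chemist I start with what the drawing tells me. C3 carries O4 and a methylene that leads to the ester group. C6, joined to C3, carries H6 and a methyl group. O4 links C3 to C1, and C1 carries the methylthio group and the doubly bonded sulfur S5. H6-S5 forms, while H6-C6 and C3-O4 break. C6-C3 rises to a double bond, O4-C1 rises to a double bond, and C1-S5 drops to a single bond. Two molecules leave the step: `C/C=C\CC(=O)OCC` and `CSC(=O)S`.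

The saddle point and the minima on both sides were optimised at B3LYP-D3(BJ)/def2-SVP, and every other level here is a single point on those structures. How high is the barrier, and how much does the number in front of me depend on the level? The setting, unless another is named: electronic energy, B3LYP-D3(BJ)/def2-SVP, the gas phase, with a barrier measured from the reactant at its lowest located minimum.

The step has a barrier of 37.3 kcal/mol in electronic energy above the reactant at its lowest located minimum at B3LYP-D3(BJ)/def2-SVP in the gas phase. From one side of the arrow to the other, the calculation gives a 19.7 kcal/mol reaction energy in electronic energy between the separate, relaxed molecules of the two sides at B3LYP-D3(BJ)/def2-SVP in the gas phase.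

Now one basis set is swapped for another. The step here has a barrier of 37.5 kcal/mol in electronic energy above the reactant at its lowest located minimum at B3LYP-D3(BJ)/6-31G(d)//B3LYP-D3(BJ)/def2-SVP in the gas phase. Across the arrow, this single point yields a 22.1 kcal/mol reaction energy in electronic energy between the separate, relaxed molecules of the two sides at B3LYP-D3(BJ)/6-31G(d)//B3LYP-D3(BJ)/def2-SVP in the gas phase. What does that swap do to the barrier? With B3LYP-D3(BJ)/def2-SVP as the reference, B3LYP-D3(BJ)/6-31G(d)//B3LYP-D3(BJ)/def2-SVP moves the barrier, counted from the reactant at its lowest located minimum, by no more than 0.2 kcal/mol, in electronic energy in the gas phase: the two values count as about the same.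

The last level brings a new name for both parts. On the same structures, the step has a barrier of 42.2 kcal/mol in electronic energy above the reactant at its lowest located minimum at ωB97M-V/def2-TZVP//B3LYP-D3(BJ)/def2-SVP in the gas phase. Between the two sides, the calculation arrives at a 16.3 kcal/mol reaction energy in electronic energy between the separate, relaxed molecules of the two sides at ωB97M-V/def2-TZVP//B3LYP-D3(BJ)/def2-SVP in the gas phase. And the shift in the barrier at this last level? With B3LYP-D3(BJ)/def2-SVP as the reference, ωB97M-V/def2-TZVP//B3LYP-D3(BJ)/def2-SVP gives a barrier, counted from the reactant at its lowest located minimum, that is 4.9 kcal/mol higher, in electronic energy in the gas phase.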